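`C[C:8]1=[C:2](Oc2ccccc2)[CH2:5]O[CH2:1]1>>C[c:8]1[c:2](Oc2ccccc2)[cH:5]o[cH:1]1.[H][H]`

`C[C:8]1=[C:2](c2cccc([N+](=O)[O-])c2)[CH2:5]O[CH2:1]1>>C[c:8]1[c:2](-c2cccc([N+](=O)[O-])c2)[cH:5]o[cH:1]1.[H][H]`

One class holds both reactions shown: taken from left to right as drawn, either one is a loss of dihydrogen from a five-membered ring (a 1,4-elimination across the ring).

Single change between the two structures: the group on C2. The phenoxy member has a phenoxy group there, bound to C2 through its oxygen; the 3-nitrophenyl member has a 3-nitrophenyl group, bound to C2 through a ring carbon, with the nitro group meta to that carbon. Left-hand side of each: one molecule, a five-membered ring made of C1, C8, C2, C5 and one oxygen, with a double bond between C2 and C8 and with both C1 and C5 bound to the ring oxygen. C5 carries H5, and C1 carries H1. Right-hand side of each: two molecules, a furan ring with the group on C2, and dihydrogen.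

The bond changes are the same in both members. H5-H1 forms, a bond that neither left-hand side has. H5-C5 breaks, and C1-H1 breaks. In the ring, C5-C2 rises to a double bond, C8-C1 rises to a double bond, and C2-C8 drops to a single bond. Now the placing of the group. On both sides it stands on C2, an atom whose ring bonds change. That puts it next to C5, where H5 is lost, and further off from C1, with C8 between C2 and C1.

Reaction energies are ranked with their signs, the more negative being the lower, and not ranked at 1.0 kcal/mol or less apart; right-hand side less left-hand side, taken between the separate, relaxed molecules of the two sides: that is either member's reaction energy; neither the kind of energy nor the medium changes: each number is an electronic reaction energy in the gas phase; reactants and products keep the structures optimised at B3LYP-D3(BJ)/def2-SVP, at whichever level their energy is computed.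

At B3LYP-D3(BJ)/def2-SVP the phenoxy member shows a reaction energy of 15.5 kcal/mol, the 3-nitrophenyl member one of 14.2 kcal/mol; the 3-nitrophenyl member's reaction energy is the lower of the two, by 1.3 kcal/mol.

For the reaction energy at ωB97M-V/def2-TZVP the calculation returns 17.0 kcal/mol for the phenoxy member and 15.6 kcal/mol for the 3-nitrophenyl member; the 3-nitrophenyl member's reaction energy is the lower of the two, by 1.4 kcal/mol.

Subtracting the phenoxy member's reaction energy from the 3-nitrophenyl member's gives the energy of a formal exchange: the 3-nitrophenyl member's reaction forwards, the phenoxy member's backwards.

On going from B3LYP-D3(BJ)/def2-SVP to ωB97M-V/def2-TZVP the reaction energy of the phenoxy member shifts by +1.5 kcal/mol, the one of the 3-nitrophenyl member by +1.4 kcal/mol; the difference was -1.3 kcal/mol and becomes -1.4 kcal/mol: a change of 0.1 kcal/mol.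

The count for this class covers 213 pairs built from 178 reactions: a reaction energy shifts by 1.5 kcal/mol in the median, a difference by 0.1 kcal/mol (sizes only); eight in ten differences change by 0.3 kcal/mol at most; 88 pairs can be ranked at B3LYP-D3(BJ)/def2-SVP, and at ωB97M-V/def2-TZVP the ranking is unchanged in 83, reversed in none and lost, as too close, in 5; this pair is part of that count.

Looking ahead to the next pair of this class, take the difference as it stands at B3LYP-D3(BJ)/def2-SVP and use that value at ωB97M-V/def2-TZVP: eight pairs out of ten stay within 0.3 kcal/mol; in 83 of the 88 ranked pairs the lower member stays the same; one reaction energy alone shifts by 1.5 kcal/mol in the median, at least double the 0.1 kcal/mol of a difference; what is measured is the change of level, not the error of either level.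

The rule, applied to this pair, misses by 0.1 kcal/mol, within the 0.3 kcal/mol allowed; and the 3-nitrophenyl member keeps the lower reaction energy from B3LYP-D3(BJ)/def2-SVP to ωB97M-V/def2-TZVP.

How often such an estimate holds was counted on some computed cases of the class; for further cases it may hold less often.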